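`O=C1CC[N+:7](=[CH2:4])[N-:3]1.CC[C:8]#[C:1]C>>CC[C:8]1=[C:1](C)[CH2:4][N:7]2CCC(=O)[N:3]21`

`O=C1CC[N+:7](=[CH2:4])[N-:3]1.C[C:1]#[C:8]Br>>C[C:1]1=[C:8](Br)[N:3]2C(=O)CC[N:7]2[CH2:4]1`

As drawn, from left to right, either reaction is a 1,3-dipolar cycloaddition of an azomethine imine to an alkyne.

The azomethine imine is the same in the ethyl member and the bromo member: a five-membered ring of a carbonyl carbon, two methylene carbons and two nitrogens. N3 carries the negative charge and is bonded to the carbonyl carbon. N7 carries the positive charge and holds a methylene end, C4, by a double bond outside the ring. The methyl group on C1 of the alkyne is common to both reactions as well. In both, two bonds form, C4-C1 and N3-C8, and no bond breaks outright. C4-N7 drops to a single bond, and C1-C8, a triple bond in the alkyne, drops to a double bond. The one group that is changed sits directly on C8, an atom that gains a bond: an ethyl group in the ethyl member, a bromine atom in the bromo member. Each product is a neutral bicycle in which the old ring and a new five-membered ring, made of N3, N7, C4, C1 and C8, share the two nitrogens. The new ring keeps the double bond between C1 and C8, with the methyl group on C1 and the changed group on C8.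

The geometries come from B3LYP-D3(BJ)/def2-SVP for both kinds of energy, the harmonic frequencies from the same level; which barrier is the lower is said only for gaps over 1.0 kcal/mol; all barriers here come from one level, B3LYP-D3(BJ)/def2-SVP, in the gas phase; both members' barriers are counted from the separated molecules; zero-point-corrected means that the zero-point energy of the harmonic vibrations is added to the electronic energy.

The barriers in electronic energy are 6.7 kcal/mol for the ethyl member and 8.1 kcal/mol for the bromo member; the gap is 1.4 kcal/mol, and the lower barrier is the ethyl member's.

For the ethyl member the barrier in the zero-point-corrected energy is 8.0 kcal/mol, for the bromo member it is 9.2 kcal/mol, a gap of 1.2 kcal/mol with the ethyl member as the lower.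

Between electronic energy and the zero-point-corrected energy the two barriers move by +1.3 kcal/mol (the ethyl member) and +1.1 kcal/mol (the bromo member): the gap (the bromo member's barrier less the ethyl member's) goes from +1.4 kcal/mol to +1.2 kcal/mol and so moves by 0.2 kcal/mol.

Across 99 counted pairs of 121 reactions in this class, a single barrier moves by a median of 1.0 kcal/mol, the gap of a pair by a median of 0.2 kcal/mol, signs left aside; eight of ten gaps stay within 0.3 kcal/mol; counted over the 71 pairs whose gap is called in electronic energy: the same order in the zero-point-corrected energy in 70, the other order in none, too close to call in 1; this pair is among those counted.

When a further pair of the class is taken up, carry the gap over from electronic energy to the zero-point-corrected energy unchanged and allow 0.3 kcal/mol, which covers eight cases of ten; a barrier by itself moves by 1.0 kcal/mol in the median, at least twice as far as a gap (0.2 kcal/mol); none of these numbers says how accurate the harmonic treatment is.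

The gap of this pair moves by 0.2 kcal/mol, which lies within the 0.3 kcal/mol that covers eight cases of ten; and the order stands: the lower barrier is the ethyl member's in electronic energy and in the zero-point-corrected energy.

How often such an estimate holds was counted on some computed cases of the class; for further cases it may hold less often.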